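I start with what is drawn. The first molecule is `CO[c:5]1[cH:1][cH:6]o[cH:9]1`, a five-membered ring with one ring oxygen. C6 and C9 flank that oxygen. C5 carries the methoxy group and is bonded to C9. C1 links C5 and C6. The second molecule is `O=[N+]([O-])[CH:7]=[CH2:8]`. C7 bears the nitro group, and C8 is the methylene end.

Now the bonds. C6-C8 forms. C9-C7 forms. C6-C1 drops to a single bond, C5-C9 drops to a single bond, and C8-C7 drops to a single bond. C1-C5 rises to a double bond. The reacting atoms make a ring of six atoms at the endo transition state. The product is `COC1=C[C@@H]2C[C@H]([N+](=O)[O-])[C@H]1O2`, with the oxygen as a bridge.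

How high is the climb? The forecaster reasoned that the nitro group would leave the alkene short of electrons and that the methoxy group would feed electrons into the furan. It reasoned that such a pair of partners should have its barrier pulled down. It thought that joining C7 to C9 is the less polar pairing, so it expected some extra cost. For the reaction energy, the forecaster reasoned that two new sigma bonds replace two pi bonds. It expected the furan's lost ring stabilisation and the oxygen bridge to take back much of that gain.

I need a convention now: what follows is electronic energy at ωB97M-V/def2-TZVP on geometries from B3LYP-D3(BJ)/def2-SVP in the gas phase wherever nothing else is named, with each barrier counted from the separated molecules. For this saddle point the calculation finds a barrier of 11.9 kcal/mol in electronic energy above the separated molecules at ωB97M-V/def2-TZVP//B3LYP-D3(BJ)/def2-SVP in the gas phase. On the height, the blind forecast of 17.0 kcal/mol for the barrier in electronic energy above the separated molecules at ωB97M-V/def2-TZVP//B3LYP-D3(BJ)/def2-SVP in the gas phase came out 5.1 kcal/mol too high. From reactants to adduct I get a reaction energy in electronic energy between the separate, relaxed molecules of the two sides at ωB97M-V/def2-TZVP//B3LYP-D3(BJ)/def2-SVP in the gas phase that comes to -23.2 kcal/mol. The blind forecast of -14.0 kcal/mol for the reaction energy in electronic energy between the separate, relaxed molecules of the two sides at ωB97M-V/def2-TZVP//B3LYP-D3(BJ)/def2-SVP in the gas phase came out 9.2 kcal/mol too high.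

Next I change the level and nothing else. Keeping the structures of the saddle point and of the minima on both sides as B3LYP-D3(BJ)/def2-SVP gave them, the barrier in electronic energy above the separated molecules in the gas phase is 6.0 kcal/mol at B3LYP-D3(BJ)/def2-SVP, 3.1 kcal/mol at PBE0-D3(BJ)/def2-SVP, 9.2 kcal/mol at ωB97X-D/def2-SVP, 13.4 kcal/mol at ωB97X-D/def2-TZVP and 11.9 kcal/mol at ωB97M-V/def2-TZVP. I take the shifts one at a time. In electronic energy in the gas phase, the change from B3LYP-D3(BJ)/def2-SVP to PBE0-D3(BJ)/def2-SVP//B3LYP-D3(BJ)/def2-SVP lowers the barrier, counted from the separated molecules, by 3.0 kcal/mol. In electronic energy in the gas phase, the change from B3LYP-D3(BJ)/def2-SVP to ωB97X-D/def2-SVP//B3LYP-D3(BJ)/def2-SVP raises the barrier, counted from the separated molecules, by 3.1 kcal/mol. In electronic energy in the gas phase, the change from B3LYP-D3(BJ)/def2-SVP to ωB97X-D/def2-TZVP//B3LYP-D3(BJ)/def2-SVP raises the barrier, counted from the separated molecules, by 7.4 kcal/mol.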